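`[CH2:7]=[CH:2][CH:8]=[CH2:4].C1CC1[CH:5]=[O:3]>>C1CC1[C@H:5]1[CH2:7][CH:2]=[CH:8][CH2:4][O:3]1`

`C/[CH:7]=[CH:2]/[CH:8]=[CH2:4].C1CC1[CH:5]=[O:3]>>C[C@H:7]1[CH:2]=[CH:8][CH2:4][O:3][C@@H:5]1C1CC1`

The pair shown is made of two reactions of a single class: from left to right as drawn, a hetero-Diels-Alder reaction of a diene with a heterodienophile each time.

The hydrogen member and the methyl member share one aldehyde on the left-hand side, with a cyclopropyl group on its carbonyl carbon C5 and a double bond from C5 to the oxygen O3. The other molecule on that side is, in each reaction, a diene: a double bond between C7 and C2 and another between C8 and C4, with a single bond between C2 and C8. The right-hand side of each reaction is one molecule, a six-membered ring made up of O3, C5, C7, C2, C8 and C4. Two bonds form that the left-hand side lacks: C7-C5 and C4-O3. C7-C2 drops to a single bond, C8-C4 drops to a single bond, C5-O3 drops to a single bond, and C2-C8 rises to a double bond. The one group that is changed stands on C7. In the hydrogen member, that place on C7 carries a hydrogen: C7 is a methylene end on the left-hand side and a ring methylene on the right-hand side. In the methyl member, a methyl group stands there, directly on an atom whose bonds change: at the end of the diene on the left-hand side, and on the ring carbon bonded to C5 and C2 on the right-hand side.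

Reactants and products keep the structures optimised at B3LYP-D3(BJ)/def2-SVP, where their harmonic frequencies are computed as well; the reaction energies compared come from the single level B3LYP-D3(BJ)/def2-SVP, for the gas phase; lower means more negative or less positive, and a lower member is named only where the two differ by more than 1.0 kcal/mol; a reaction energy is, for both members, the difference between the separate, relaxed molecules of the two sides, left-hand side subtracted from right-hand side; each free energy is that of ideal gases at 1 atm and 298.15 K; both reactions join two molecules into one; the entropy lost with the free motion of two molecules enters only the free energy, with a plus sign.

Taken in electronic energy, the reaction energy is -22.6 kcal/mol in the hydrogen member's case and -21.1 kcal/mol in the methyl member's: the hydrogen member is lower in reaction energy by 1.5 kcal/mol.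

The hydrogen member's reaction energy in free energy amounts to -4.5 kcal/mol, the methyl member's to -1.8 kcal/mol, so that the hydrogen member lies 2.7 kcal/mol lower.

The difference, the methyl member's reaction energy less the hydrogen member's, is what a formal exchange would cost or give: the methyl member's reaction forwards together with the hydrogen member's backwards.

From electronic energy to free energy, +18.1 kcal/mol is the shift of the hydrogen member's reaction energy and +19.3 kcal/mol that of the methyl member's; that takes the difference from +1.5 kcal/mol to +2.7 kcal/mol: a change of 1.2 kcal/mol.

The count for this class covers 479 pairs built from 470 reactions: the median shift of a reaction energy is 18.9 kcal/mol in size, the median change of a difference 0.3 kcal/mol; eight in ten differences change by 0.7 kcal/mol or less; ranking is possible in electronic energy for 337 pairs: in free energy the ranking comes out the same in 317, opposite in none, too close to call in 20; that count includes this pair.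

On a further pair from this class, the difference in free energy can be put equal to the one in electronic energy, a rule that is off by 0.7 kcal/mol or less eight times out of ten; in 317 of the 337 ranked pairs the lower member stays the same; for a single reaction energy the median shift is 18.9 kcal/mol, two times the difference's 0.3 kcal/mol or more; the 0.7 kcal/mol reflects how the differences scatter, not how accurate the harmonic treatment is.

This pair: a change of 1.2 kcal/mol in the difference, outside the 0.7 kcal/mol that covers eight pairs in ten; and the hydrogen member keeps the lower reaction energy from electronic energy to free energy.

How often such an estimate holds was counted on some computed cases of the class; for further cases it may hold less often.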